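Start with the ring of atoms in which the bonds change, and to find it, read the reaction as drawn: `C=CC[N+:6](=[CH2:7])[O-:4].c1ccc([C:8]#[CH:3])nc1>>C=CC[N:6]1[CH2:7][C:8](c2ccccn2)=[CH:3][O:4]1`. The step drawn here, read from left to right, is a 1,3-dipolar cycloaddition of a nitrone to an alkyne. At the saddle point the reacting atoms N6, C7, C8, C3 and O4 form a ring of five atoms. Where do these atoms come from? Three of them, C7, N6 and O4, belong to the nitrone. C7 is a methylene end, with two hydrogens, joined by a double bond to N6. N6 carries the formal positive charge and an allyl group, and a single bond joins it to O4, which carries the formal negative charge. The allyl group has a carbon-carbon double bond of its own at its end; that double bond stands unchanged in the drawn product. And the other two atoms? C8 and C3 are the alkyne carbons of the second molecule, joined by a triple bond. C3 is the terminal carbon and carries one hydrogen. C8 carries a pyridine ring, attached through the ring carbon next to the ring nitrogen. Which atom meets which? C7 meets C8, the carbon with the pyridine ring, and C7-C8 forms. O4 meets C3, the carbon with the hydrogen, and O4-C3 forms. C7-N6 drops to a single bond. C8-C3 drops from a triple to a double bond. N6 and O4 stay joined by a single bond as drawn. What is new in the product? A five-membered ring of N6, C7, C8, C3 and O4, with no formal charge on N6 or O4. Its one double bond joins C8, which bears the pyridine ring, to C3, which bears the hydrogen, and N6 bears the allyl group.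

B3LYP-D3(BJ)/def2-SVP for energies, geometries and harmonic frequencies alike, ideal gases at 298.15 K and 1 atm each; in this class two molecules meet at the saddle point, and barriers count from the separated molecules. Added here are the changes in zero-point energy and thermal enthalpy and the entropy term, which is minus the temperature times the change in entropy. A correction of +13.7 kcal/mol leads from 4.8 kcal/mol in electronic energy to 18.5 kcal/mol in free energy. The entropy term alone comes to +12.8 kcal/mol: at the saddle point two molecules move as one unit, and free motion has turned into vibration. 201 reactions counted for the class: a median correction of +13.1 kcal/mol, four in five between +12.0 kcal/mol and +14.2 kcal/mol; here it lies inside that range. For a further reaction of the class: its electronic barrier plus 13.1 kcal/mol, margin 1.1 kcal/mol: enough in at least four of five counted reactions. Here: 17.9 kcal/mol by the sum, 18.5 kcal/mol by the calculation: 0.6 kcal/mol apart, inside the margin.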